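How far along its path does the saddle point of the step `CC(=O)[C@@H:2]1[CH:4]=[CH:7][CH2:6][S@:8](=O)[O:9]1>>CC(=O)/[CH:2]=[CH:4]/[CH:7]=[CH2:6].O=[S:8]=[O:9]` lie, and does this step go with its class?

The bonds change in a ring of six atoms at the saddle point: C2, C4, C7, C6, S8 and O9 in turn around it, with O9 joined back to C2. The reactant is `CC(=O)[C@@H]1C=CC[S@](=O)O1`, and the products are the diene `C=C/C=C/C(C)=O` and sulfur dioxide `O=S=O`. As drawn, from left to right, this step is a retro-hetero-Diels-Alder loss of sulfur dioxide from a sultine to a diene.

Two bonds break, C6-S8 and C2-O9. Both are single bonds of the reactant's ring, and both end at the sulfur-oxygen unit, so the ring comes apart into two pieces: the carbon chain C2, C4, C7, C6 and the unit of S8 with its two oxygens. The one carbon-carbon double bond of the reactant lies between C4 and C7. In the chain, C7-C4 drops to a single bond, C4-C2 rises to a double bond and C6-C7 rises to a double bond. In the other piece, O9-S8 rises to a double bond.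

Now the groups at the reacting atoms. C2 is the one ring carbon with a substituent: it bears a hydrogen and an acetyl group, whose carbonyl carbon is bonded directly to C2. C4 and C7 each bear one hydrogen. C6 is a methylene group, bonded to C7 and S8, and it ends the diene as an unsubstituted methylene end. S8 bears a further oxygen, doubly bonded and outside the ring. O9 bears nothing beyond C2 and S8. C2 and S8 are drawn as stereocentres in the reactant, and neither remains one in the products. The acetyl group stays on C2, and the double bond between C2 and C4 is drawn trans in the diene. The saddle point is endo and s-cis: the non-reacting carbonyl group on C2 has its oxygen on the same side of its bond to C2 as the forming double bond C4-C2.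

Energies are electronic, at B3LYP-D3(BJ)/def2-SVP in the gas phase, counted from the minimum at the reactant end of the path; how far a bond has come means the share made of its change in Wiberg bond order between the path's two ends. This step's barrier is 21.3 kcal/mol and its reaction energy +7.7 kcal/mol. At the saddle point C6-S8 measures 2.18 Å (bond order 0.48) and C2-O9 measures 1.95 Å (bond order 0.42). 51%: so far, on the mean, the two breaking bonds have come at the saddle point; over 276 steps of the class, computed alike, the median is 55%, and the middle eight tenths run from 53% to 57%: this step lies under the lower end of that span. Of these steps the half with a reaction energy of +7.3 kcal/mol or under has its saddle points at a median of 54%, the other half at 56%: in this class the bonds have come less far at the saddle points of the less uphill steps; this step is of the more uphill half. Three classes computed alike, in the order of their median reaction energies, each with that median and with the median of how far the bonds have come at its saddle points: a gas-phase shift of a hydrogen from oxygen to silicon within the Lewis adduct of a silylene with a single water or alcohol molecule, the second half of the insertion into the O-H bond, 101 steps: -55.2 kcal/mol, 60%; a [4+2] cycloaddition of an alpha-oxoketene with a carbonyl compound to a 1,3-dioxin-4-one, 179 steps: -23.6 kcal/mol, 23%; this step's class, 276 steps: +7.3 kcal/mol, 55%. A next step of this step's class has 2 points to allow for around the class's median: eight of ten or more of its steps keep within that; less far the less uphill that next step is.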